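The forecaster could see the two structures, the bonds that change, the level of theory and the medium; it could see no number from the calculation. The reaction as drawn is `COC(=O)[N-:6][N+:3](C)=[CH2:8].C[C:4](C)=[CH2:7]>>COC(=O)[N:6]1[N:3](C)[CH2:8][CH2:7][C:4]1(C)C`. The step drawn here, read from left to right, is a 1,3-dipolar cycloaddition of an azomethine imine to an alkene. Here partner A is `[CH2:8]=[N+:3](C)[N-:6]C(=O)OC`, which bears N3, N6 and C8, and partner B is `[CH2:7]=[C:4](C)C`, which bears C4 and C7.

Start with what the drawing shows. N6 carries the ester group and a formal negative charge. N3 carries a methyl group and a formal positive charge, and it is double-bonded to C8. In the alkene, C7 is the methylene end and C4 carries two methyl groups. Two bonds form, C8-C7 and N6-C4, while C8-N3 and C7-C4 each drop to a single bond. The product is a five-membered ring that holds both nitrogens next to each other.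

From there the forecaster went on to the geometry. It reasoned that the ester group would pull charge out of N6 and temper that end of partner A. It expected the exposed methylene carbon C7 to reach toward C8. The forecaster thought that C4, with its two methyl groups, would stay farther from N6. At the transition state, C8-C7 should therefore be the shorter of the two new bonds and N6-C4 the longer. The forecaster pictured both bonds partly formed at that point and expected the transition state to sit centrally on the path. For the barrier, it argued that a partner A with an acyl group on its anionic nitrogen would react with a plain alkene only with some effort. The two methyl groups on C4 should add to that cost, and counting from the complex of the two partners should add a little more.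

Now the calculation. Here the path runs in one stage. Its transition state has a single imaginary frequency of 326i cm-1. The optimised structure has C8-C7 measuring 2.21 Å at the transition state. The forecast of 2.15 Å for C8-C7 turned out 0.06 Å too short, which counts as a hit. Across the ring sits N6-C4 measuring 2.39 Å. The forecast of 2.50 Å for N6-C4 turned out 0.11 Å too long, which counts as a hit. For scale, the finished ring has C8-C7 measuring 1.53 Å at the product end of the path and N6-C4 measuring 1.50 Å.

Lengths are one measure of a bond, and electron sharing is another. The bond orders are of Wiberg's kind, in the IAO basis and the charges are IAO charges, at B3LYP-D3(BJ)/def2-SVP. The two new bonds show a C8-C7 bond order of 0.36 at the transition state and an N6-C4 bond order of 0.21. The two bonds drawn double in the partners show a C8-N3 bond order of 1.41 and a C7-C4 bond order of 1.55. C8-C7 has covered 36% of the way to its product bond order, and N6-C4 has covered 23% of the way to its product bond order. The two forming bonds have made 29% of their change in bond order on average. C8-C7 makes up 79% of the stretching of the two forming bonds in the imaginary mode, and N6-C4 makes up 21% of the stretching of the two forming bonds in the imaginary mode. As for the look of the saddle point, the blind forecast that the transition state would be central does not hold: the transition state is early.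

The charges can be read atom by atom. C8 carries a charge of -0.20 e on C8 at the reactant end of the path and a charge of -0.14 e on C8 at the transition state. C7 carries a charge of -0.34 e on C7 at the reactant end of the path and a charge of -0.34 e on C7 at the transition state. N6 carries a charge of -0.38 e on N6 at the reactant end of the path and a charge of -0.35 e on N6 at the transition state. C4 carries a charge of 0.06 e on C4 at the reactant end of the path and a charge of 0.10 e on C4 at the transition state.

Energies come next. Unless something else is named, an energy here is an electronic energy at ωB97M-V/def2-TZVP on geometries from B3LYP-D3(BJ)/def2-SVP in the gas phase and a barrier is counted from the complex of the two partners. Partner A has the HOMO of partner A at -6.0 eV at B3LYP-D3(BJ)/def2-SVP and the LUMO of partner A at -1.6 eV at B3LYP-D3(BJ)/def2-SVP. Partner B has the HOMO of partner B at -6.7 eV at B3LYP-D3(BJ)/def2-SVP and the LUMO of partner B at 0.5 eV at B3LYP-D3(BJ)/def2-SVP. The gap from the HOMO of partner B to the LUMO of partner A at B3LYP-D3(BJ)/def2-SVP, 5.1 eV, is smaller than the gap from the HOMO of partner A to the LUMO of partner B at B3LYP-D3(BJ)/def2-SVP, 6.6 eV. Bending each partner into shape has its price, and the electronic distortion energy of partner B at B3LYP-D3(BJ)/def2-SVP in the gas phase, 7.2 kcal/mol, is smaller than that of partner A, 9.9 kcal/mol. Once bent, the pair shows an electronic interaction energy of -17.8 kcal/mol between the two distorted partners at the transition state at B3LYP-D3(BJ)/def2-SVP in the gas phase. Across the whole step the calculation puts a reaction energy of -43.9 kcal/mol between the minima at the two ends of the path, in electronic energy at ωB97M-V/def2-TZVP//B3LYP-D3(BJ)/def2-SVP in the gas phase. The climb to the transition state is a barrier that comes to 12.2 kcal/mol above the complex of the two partners, in electronic energy at ωB97M-V/def2-TZVP//B3LYP-D3(BJ)/def2-SVP in the gas phase. The blind forecast of 20.0 kcal/mol for the barrier in electronic energy above the complex of the two partners at ωB97M-V/def2-TZVP//B3LYP-D3(BJ)/def2-SVP in the gas phase turned out 7.8 kcal/mol too high.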